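Bonds to make and break in `N#Cc1ccc([C:3]#[N+:5][S-:6])cc1.C[C:2]#[C:8]Br>>C[c:2]1[c:3](-c2ccc(C#N)cc2)[n:5][s:6][c:8]1Br`: C3-C2 and S6-C8 form, and none breaks. As drawn, from left to right, this step is a 1,3-dipolar cycloaddition of a nitrile sulfide to an alkyne. The nitrile sulfide `N#Cc1ccc([C:3]#[N+:5][S-:6])cc1` has C3, N5 and S6 as its reacting chain of three atoms. C3 is joined to N5 by a triple bond, N5 carries the formal plus charge, and S6 carries the formal minus charge. S6 is the end of the chain, with N5 as its one neighbour. C3 also bears a benzene ring, and that ring has a cyano group para to C3. The alkyne `C[C:2]#[C:8]Br` brings two reacting carbons, C2 and C8, joined by a triple bond. C2 bears a methyl group and C8 a bromine atom, and neither carbon has a hydrogen. In the product `C[c:2]1[c:3](-c2ccc(C#N)cc2)[n:5][s:6][c:8]1Br`, the methyl-bearing C2 is bonded to C3 and the bromine-bearing C8 is bonded to S6, and this closes a five-membered ring of C2, C3, N5, S6 and C8. Where the reactants have triple bonds, C3-N5 and C2-C8 are drawn as ring bonds. The product as drawn carries no formal charge. Of the five ring atoms, C2, C3 and C8 each carry a substituent, and N5 and S6 carry none. Every barrier is taken from the separated molecules; the level is B3LYP-D3(BJ)/def2-SVP throughout, and the kind of energy is electronic; the geometries are those optimised in the gas phase, and a solvent model enters by single-point energies on them. For this step the calculation gives a barrier of 11.1 kcal/mol in the gas phase and of 12.0 kcal/mol in a conductor-like polarizable continuum model of toluene, a shift of +0.9 kcal/mol with the change of medium. Across the 413 steps counted in this class, the shift of the barrier has +1.3 kcal/mol as its median and +1.0 kcal/mol to +2.0 kcal/mol as the span of eight in ten; this step, itself counted, lies below that span. Where a further step of this class comes in, add 1.3 kcal/mol to its barrier in the gas phase to estimate the one in the conductor-like model of toluene; that estimate has a margin of 0.7 kcal/mol, the farthest that the span runs from its median; no error of a continuum model is in that margin, only the spread of the shift; at 0.7 kcal/mol the margin is over half of the median's 1.3 kcal/mol: the rule says which way the barrier shifts rather than how far. Worked through for this step, 11.1 kcal/mol plus 1.3 kcal/mol equals 12.4 kcal/mol; in the conductor-like model of toluene the calculation finds 12.0 kcal/mol, and that leaves 0.4 kcal/mol, inside the margin; the barrier in the gas phase, left as it is, lies 0.9 kcal/mol from the value computed in the conductor-like model of toluene; a step past the span's end nearer the median may still be inside the margin, which goes by the longer side.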